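Let us begin at the reactant end of the path, where you have two separate molecules in front of you. Here is the step, with labels on the reacting atoms: `C/[N+:7]([CH2-:10])=[CH:1]/[C:9](C)=[O:3].C/[CH:6]=[CH:4]/C(F)(F)F>>C[N:7]1[CH2:10][C@@H:6](C)[C@H:4](C(F)(F)F)[C@H:1]1[C:9](C)=[O:3]`. As drawn, from left to right, this step is a 1,3-dipolar cycloaddition of an azomethine ylide to an alkene.

Read the left side with me. In the ylide, N7 carries the formal positive charge and a methyl group. C10 is a methylene end with the formal negative charge, bonded to N7. C1 stands doubly bonded to N7, and it holds an acetyl group through C9, with O3 as the carbonyl oxygen. In the alkene, C6 holds a methyl group and C4 holds a trifluoromethyl group.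

Now the right side. Two bonds form, C1-C4 and C10-C6, and C4-C6 and C1-N7 each drop to a single bond. The product as drawn holds a five-membered ring with one nitrogen atom in it. Walk round that ring and you pass N7, C10, C6, C4 and C1, and you are back at N7. The formal charges have gone from the drawing, and C1, C4 and C6 each carry a defined configuration there.

You need two conventions for the numbers to come. Energies are given in electronic energy at B3LYP-D3(BJ)/def2-SVP in the gas phase and a barrier is counted from the complex of the two partners, unless something else is named. By bond order is meant the Wiberg bond order in the IAO basis, by charge the IAO charge.

Keep your eye on the atoms of the two new bonds. Where do C1, C4, C10 and C6 stand to begin with? The point at 3% of the stretch of the path in which the bonds change has an electronic energy at B3LYP-D3(BJ)/def2-SVP in the gas phase of 3.9 kcal/mol above the complex of the two partners, with 2.89 Å for C1-C4 (bond order 0.04), 2.82 Å for C10-C6 (0.07).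

Now take the climb itself. Where does the transition state lie? The transition state is reached at 40% of the stretch of the path in which the bonds change. How far have the bond changes come there? Judged by how far the bond changes have come at the transition state, 28% on average (under 40% early, over 60% late), the transition state is early; the per cent of the stretch says where it lies on the way, which is another measure. The optimised structure at that saddle point is exo, with the acetyl carbonyl group s-cis to the reacting C1-N7 double bond. Endo and exo go by the alkene's methyl group here, and not by its trifluoromethyl group. How high is it? In the calculation the climb comes out as a barrier of 8.3 kcal/mol at B3LYP-D3(BJ)/def2-SVP in the gas phase, in electronic energy, above the complex of the two partners. Beside it stands a barrier of 10.5 kcal/mol at ωB97M-V/def2-TZVP//B3LYP-D3(BJ)/def2-SVP in the gas phase, in electronic energy, above the complex of the two partners. Along the path the bonds change in one stage.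

Stay with C1-C4 and C10-C6 and go past the transition state. What do these two bonds look like there? The point at 76% of the stretch of the path in which the bonds change has an electronic energy at B3LYP-D3(BJ)/def2-SVP in the gas phase of 10.7 kcal/mol below the complex of the two partners, with 2.13 Å for C1-C4 (bond order 0.59), 1.65 Å for C10-C6 (0.90). Note that the point at 76% of that stretch is not the path's end: its energy stands 27.2 kcal/mol above the minimum at the product end of the path. Over the whole path the calculation finds a -37.9 kcal/mol reaction energy at B3LYP-D3(BJ)/def2-SVP in the gas phase, in electronic energy, between the minima at the two ends of the path. For steps much like this one the more reliable ωB97M-V/def2-TZVP puts the reaction energy about 8 kcal/mol lower than B3LYP-D3(BJ)/def2-SVP does, which would make it about -46 kcal/mol for this step.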